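`[Au+:2]<-1(<-[C:4]2N(C(C)=C(N2C)C)C)<-[C:1](c2c([NH2:3])nc(n(c2)[C@H]2CS[C@H](O2)COC(=O)OC)=O)#[C:5]1C`

The organic partner is a pyrimidinone ring with an amino group, N3, on one ring carbon and a methyl-capped alkyne, C1-C5, on the neighbouring ring carbon, and the gold atom Au2 holds it side-on at that alkyne. A ring nitrogen carries a five-membered ring of oxygen and sulfur, with a methyl carbonate on its side arm. Here is the step: `[Au+:2]<-1(<-[C:4]2N(C(C)=C(N2C)C)C)<-[C:1](c2c([NH2:3])nc(n(c2)[C@H]2CS[C@H](O2)COC(=O)OC)=O)#[C:5]1C>>[Au:2](<-[C:4]1N(C(C)=C(N1C)C)C)[C:1]1c2cn(c(nc2[NH2+:3][C:5]=1C)=O)[C@H]1CS[C@H](O1)COC(OC)=O`. What happens here is the attack of an ortho heteroatom on an aryl alkyne bound to gold. In the starting complex Au2 holds a tetramethyl imidazolylidene carbene. The source of both geometries and energies is OrbMol v2, which is a neural network potential. The complex is a cation with one charge, treated without a counterion. In the drawing C5-N3 forms while Au2-C5 breaks.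

The forecaster saw the drawing, the kind of step, the method and a note on the starting form, but no number. The forecaster took the carbene for a strong electron donor that left the gold only a moderate acid, holding the alkyne firmly but activating it little, and reckoned the gold sat nearer C1 than C5 from the outset, slipping further toward C1 as the step ran. It judged N3 a poor nucleophile, its lone pair spread into an electron-poor ring and pulled out of conjugation by the attack. It reasoned that the geometry was awkward too, as closing a five-membered ring onto the far alkyne carbon meant bending a rigid alkyne and tilting the amino group out of plane. The methyl on C5 seemed to add slight hindrance while helping to carry positive charge there. With no base at hand, the forecaster expected the product to keep a true ammonium nitrogen on an electron-poor ring, a poorly stabilised cation, and judged that the new carbon-nitrogen bond and the strong vinyl gold bond paid back only part of that cost. It reasoned that this made the step uphill and that an uphill step had a late saddle point, with C5-N3 still stretched beyond its final length and Au2-C5 already well extended.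

OrbMol v2 imitates ωB97M-V/def2-TZVPD; a small network taught at that level on similar steps corrected the electronic energies. Zero-point energy is left out of the electronic energies. Gas-phase electronic energy is meant, counted from the starting minimum. The step climbs over a barrier of 23.0 kcal/mol. A single starting conformer lies behind the barrier. On the barrier the forecaster said 25.0 kcal/mol, which is 2.0 kcal/mol too high. The end lies 5.3 kcal/mol above the start. On end minus start the forecaster named 14.0 kcal/mol, which is 8.7 kcal/mol too high.

After the step C1, C5, N3 and the two pyrimidinone carbons between them form a new five-membered ring, and Au2 sits on C1 alone, opposite the carbene. C5-N3 runs from 2.23 Å in the transition state to 1.53 Å after the step. The guess of 1.82 Å for C5-N3 in the transition structure came out 0.41 Å too short. Au2-C5 is 2.25 Å before the step, 2.86 Å in the transition structure and 3.11 Å after the step. On Au2-C5 at the saddle point the forecaster gave 2.85 Å, which is 0.01 Å too short. At the saddle point Au2-C1 is 2.08 Å; it is 2.25 Å before the step and 2.05 Å after the step. At the saddle point C1-C5 is 1.27 Å; it is 1.23 Å before the step and 1.34 Å after the step. At the transition state the angle Au2-C1-C5 comes to 115°; it is 74° before the step and 133° after the step. The angle C4-Au2-C1 is 174° both at the saddle point and after the step. The other steps of the cycle were not calculated.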